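`COC(=O)[C:5](C)=[N+:2]=[N-:7].CCOC[C:6]#[CH:3]`

Notes for later, on the diazo compound and the alkyne. C5 carries a methyl group and a methyl ester group and is double-bonded to N2, which links on to the terminal N7. N2 has the formal plus charge, N7 the formal minus. On the alkyne, C3 is the terminal carbon and carries a hydrogen, while C6 carries the ethoxymethyl chain, so the ether oxygen stands one carbon away from C6.

The step as drawn, with labels on the reacting atoms: `COC(=O)[C:5](C)=[N+:2]=[N-:7].CCOC[C:6]#[CH:3]>>CCOC[C:6]1=[CH:3][C@:5](C)(C(=O)OC)[N:2]=[N:7]1`.

The step drawn here, read from left to right, is a 1,3-dipolar cycloaddition of a diazo compound to an alkyne.

Reading the right-hand side: C5-C3 is a new bond and N7-C6 is a new bond. That makes two bonds forming, one from each end of the diazo unit. C5-N2 drops to a single bond. C3-C6 is drawn triple on the left and double on the right. The formal charges are gone on the right, and N2 and N7 are joined by a double bond. The product as drawn holds a five-membered ring. Going round it: C5, C3, C6, N7, N2. C5 keeps its methyl group and its ester group and now has four single bonds. C3 keeps its hydrogen, C6 its chain.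

Two conventions to fix for everything that comes next. First, unless the sentence names something else, read every energy as electronic energy at B3LYP-D3(BJ)/def2-SVP in the gas phase and every barrier as measured from the complex of the two partners. Second, bond orders are Wiberg bond orders in the IAO basis.

The path has a single stage.

How long are C5-C3 and N7-C6 at a point on the climb, and what is the energy there? 26% into the stretch of the path in which the bonds change, the electronic energy at B3LYP-D3(BJ)/def2-SVP in the gas phase stands at 18.4 kcal/mol above the complex of the two partners; C5-C3 is 2.27 Å long (bond order 0.23), N7-C6 is 2.35 Å long (0.19).

Where on the path does the transition state lie? The transition state comes at 32% of the stretch of the path in which the bonds change.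

How far have the bond changes come there? Judged by how far the bond changes have come at the transition state, 28% on average (under 40% early, over 60% late), the transition state is early; the per cent of the stretch says where it lies on the way, which is another measure.

How high is the transition state? The climb comes out as a barrier of 19.0 kcal/mol above the complex of the two partners, in electronic energy at B3LYP-D3(BJ)/def2-SVP in the gas phase. Beside it stands a barrier of 20.3 kcal/mol above the complex of the two partners, in electronic energy at ωB97M-V/def2-TZVP//B3LYP-D3(BJ)/def2-SVP in the gas phase.

What do C5-C3 and N7-C6 look like on the other side of the transition state? 76% into the stretch of the path in which the bonds change, the electronic energy at B3LYP-D3(BJ)/def2-SVP in the gas phase stands at 10.4 kcal/mol below the complex of the two partners; C5-C3 is 1.67 Å long (bond order 0.88), N7-C6 is 1.85 Å long (0.77).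

The path goes on beyond the point at 76% of that stretch: the energy there is still 31.3 kcal/mol above the minimum at the product end of the path. The calculation gives a reaction energy of -41.7 kcal/mol between the minima at the two ends of the path, in electronic energy at B3LYP-D3(BJ)/def2-SVP in the gas phase.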